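Which bonds change when this diazo compound meets this alkyne?

Begin with what stands at the reacting atoms. In `COC(=O)[C:9](C#N)=[N+:1]=[N-:7]`, C9 carries a methyl ester group and a cyano group and is double-bonded to N1, which is double-bonded to the terminal nitrogen N7; N1 bears a formal plus charge and N7 a formal minus charge. In `CC(=O)[C:6]#[CH:3]`, the triple bond C3-C6 has a hydrogen on C3 and an acetyl group on C6. The product is `COC(=O)[C@:9]1(C#N)[N:1]=[N:7][C:6](C(C)=O)=[CH:3]1`. As drawn, from left to right, this step is a 1,3-dipolar cycloaddition of a diazo compound to an alkyne.

The product is one molecule with a five-membered ring of C9, N1, N7, C6 and C3. Two bonds are new: C9-C3 forms between the carbon with the ester and cyano groups and the hydrogen-bearing alkyne carbon, and N7-C6 forms between the terminal nitrogen and the carbon with the acetyl group. Between atoms already joined, C9-N1 drops to a single bond and C3-C6 drops to a double bond. The formal charges on N1 and N7 are absent from the drawn product, where these two atoms are joined by a double bond. C9 now has four different neighbours, the ester carbon, the cyano carbon, N1 and C3, and the drawing fixes one configuration at this centre. C6 has N7, C3 and the acetyl carbon as neighbours.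

The comparison is of electronic energies in the gas phase; both levels are run on one set of geometries, from B3LYP-D3(BJ)/def2-SVP; by reaction energy is meant the difference between the separate, relaxed molecules of the two sides. From M06-2X/def2-TZVP to ωB97M-V/def2-TZVP this step's reaction energy goes from -37.9 kcal/mol to -43.4 kcal/mol; that is a shift of -5.5 kcal/mol. In this class, with 479 steps counted, the same change of level shifts the reaction energy by -5.3 kcal/mol in the median, by -6.2 kcal/mol to -4.4 kcal/mol in eight of ten; among those counted, this step lies inside that span. For a further step of this class, its reaction energy at M06-2X/def2-TZVP less 5.3 kcal/mol stands for the one at ωB97M-V/def2-TZVP; the margin is 0.9 kcal/mol (how far the span above reaches from its median); the margin is on the shift between the two levels alone, not on how accurate either level is. On this step: -37.9 kcal/mol less 5.3 kcal/mol gives -43.2 kcal/mol; the value computed at ωB97M-V/def2-TZVP is -43.4 kcal/mol; the difference, 0.2 kcal/mol, is inside the margin.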